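Notes to self on this step, so I can rebuild it from the drawings alone.

At the reactant end of the path there are two separate partners. One is the azomethine ylide `CC(=O)/[CH:3]=[N+:9](\C)[CH2-:5]`, and the other is the alkene `FC(F)(F)[CH:2]=[CH2:7]`. As drawn, from left to right, this step is a 1,3-dipolar cycloaddition of an azomethine ylide to an alkene.

Read the ylide atom by atom. C3 carries one hydrogen and the acetyl group, and it is double-bonded to N9. N9 carries a methyl group and the formal positive charge. Its other carbon neighbour is C5, a methylene end with the formal negative charge. So C3, N9 and C5 make a chain with a carbon at each end. Now the alkene: C2 holds one hydrogen and the trifluoromethyl group, C7 is the methylene end, and C2-C7 is the double bond.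

Next, the drawing of the product, `CC(=O)[C@@H:3]1[C@@H:2](C(F)(F)F)[CH2:7][CH2:5][N:9]1C`. Its ring has five members, four carbons and one nitrogen. Going round the ring by labels, C3 is bonded to N9, N9 to C5, C5 to C7, C7 to C2, and C2 back to C3. The acetyl group stays on C3, the trifluoromethyl group on C2 and the methyl group on N9. Two bonds form, C3-C2 and C5-C7, and C2-C7 and C3-N9 each drop to a single bond. C3 and C2 are the two stereocentres drawn in the product. The path studied here runs through an exo transition state, with the acetyl carbonyl group s-cis to the C3-N9 double bond.

Open questions. Where on the path does the transition state lie, and how high is it? Do the two new bonds change together or one after the other? How many stages does the path have?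

Conventions for these notes. Unless something else is named, an energy here is an electronic energy at B3LYP-D3(BJ)/def2-SVP in the gas phase, and a barrier is counted from the complex of the two partners. Also, by bond order is meant the Wiberg bond order in the IAO basis.

The things to look at in the molecule are the distances C3-C2 and C5-C7, each with its bond order. At 1% of the stretch of the path in which the bonds change the electronic energy at B3LYP-D3(BJ)/def2-SVP in the gas phase is 0.8 kcal/mol above the complex of the two partners, with C3-C2 at 2.82 Å (bond order 0.08), C5-C7 at 2.65 Å (0.12).

Now the transition state: where on the stretch does it stand? The transition state lies at 25% of the stretch of the path in which the bonds change. And how far have the bond changes come there? Judged by how far the bond changes have come, the transition state is early.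

How high is it? The climb comes out as a barrier of 2.4 kcal/mol in electronic energy above the complex of the two partners at B3LYP-D3(BJ)/def2-SVP in the gas phase. Right beside it stands a barrier of 4.5 kcal/mol in electronic energy above the complex of the two partners at ωB97M-V/def2-TZVP//B3LYP-D3(BJ)/def2-SVP in the gas phase.

Now the two new bonds, each taken on its own terms. C3-C2 reaches half of its change at 58% of the stretch of the path in which the bonds change. C5-C7 reaches half of its change at 38% of that stretch.

And the number of stages? The path has a single stage.

Then back to the same two distances and their bond orders, at a point near the close of the stretch. At 98% of the stretch of the path in which the bonds change the electronic energy at B3LYP-D3(BJ)/def2-SVP in the gas phase is 34.5 kcal/mol below the complex of the two partners, with C3-C2 at 1.74 Å (bond order 0.86), C5-C7 at 1.55 Å (0.98).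

The point at 98% of that stretch is not the path's end: its energy stands 12.2 kcal/mol above the minimum at the product end of the path. The whole step carries a reaction energy of -46.7 kcal/mol in electronic energy between the minima at the two ends of the path at B3LYP-D3(BJ)/def2-SVP in the gas phase. B3LYP-D3(BJ)/def2-SVP puts this step's reaction energy too high: on the same geometries ωB97M-V/def2-TZVP gives -56.5 kcal/mol.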